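`C[C:4]#[N+:2][N-:3][C:1](c1ccc(F)cc1)=[CH2:5]`

What has to happen to C4-C5, C1-C5, C4-N2 and N3-C1 in `C[C:4]#[N+:2][N-:3][C:1](c1ccc(F)cc1)=[CH2:5]>>C[C:4]1=[N:2][N:3]=[C:1](c2ccc(F)cc2)[CH2:5]1`, and what barrier does that take?

The step drawn here, read from left to right, is a 1,5-electrocyclisation of an N-vinyl nitrile imine.

The reactant is an open chain of five reacting atoms, in the sequence C4, N2, N3, C1, C5. C4 carries a methyl group and is joined to N2 by a triple bond. N2 bears the formal positive charge and N3 the formal negative charge, and neither nitrogen carries a substituent. The two nitrogens are linked by a single bond, and N3 is joined to C1 by a single bond as well. C1 carries a phenyl ring with a fluorine para to C1, and a double bond joins it to C5. C5 is a methylene end with two hydrogens. C4 and C5, the two ends of the chain, share no bond in the reactant.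

One bond forms: C4-C5 is the new bond, and it links the methyl-bearing carbon to the methylene end. No bond breaks as drawn. C1-C5 drops to a single bond. N3-C1 rises to a double bond. C4-N2 is drawn triple in the reactant and double in the product. No hydrogen changes place, and the methyl group and the aryl ring stay on their carbons. What is new in the product is a five-membered ring holding both nitrogens side by side, with no formal charges, and with C5 as its one ring carbon bearing two hydrogens.

On geometries from B3LYP-D3(BJ)/def2-SVP throughout: electronic energies in the gas phase, with barriers from the reactant at its lowest located minimum.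

Between B3LYP-D3(BJ)/def2-SVP and B3LYP-D3(BJ)/def2-TZVP this step's barrier moves by -1.3 kcal/mol: from 16.8 kcal/mol to 15.5 kcal/mol.

That move has a median of -1.2 kcal/mol in its class (100 steps computed alike) and runs from -1.5 kcal/mol to -0.8 kcal/mol in eight of ten: this step lies inside that span.

In eight of ten or more of these steps the class's median, added to the barrier at B3LYP-D3(BJ)/def2-SVP, gave the barrier at B3LYP-D3(BJ)/def2-TZVP to within 0.4 kcal/mol: on a next step of the class computed alike allow for that much.

On this step itself 16.8 kcal/mol with the median added gives 15.6 kcal/mol, 0.1 kcal/mol from the 15.5 kcal/mol at B3LYP-D3(BJ)/def2-TZVP: within that allowance; taken as it is, the barrier at B3LYP-D3(BJ)/def2-SVP misses that at B3LYP-D3(BJ)/def2-TZVP by 1.3 kcal/mol; this step is one of the 100 steps counted.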